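`C=[C:9](C)[N:4](C)/[C:1](N)=[N:2]/N`

The ring in which the bonds change holds four atoms at the saddle point, C9, N4, C1 and N2, and the step as drawn is `C=[C:9](C)[N:4](C)/[C:1](N)=[N:2]/N>>C=[C:9](C)[N:2](N)/[C:1](N)=[N:4]/C`. What changes in this step is this: a carbon-nitrogen bond forms, a carbon-nitrogen bond breaks, a carbon-nitrogen single bond becomes a double bond and a carbon-nitrogen double bond becomes a single bond; the class of this step holds steps that start from one molecule, taken from a public data set and computed anew, that share one pattern of such changes with it. Membership goes by the changing bonds and by which of them share an atom, not by what else the molecule bears; the largest member has 9 non-hydrogen atoms.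

The reactant is a guanidine: C1 carries three nitrogens, N4 and an amino group by single bonds and N2 by a double bond. N4 has three carbon neighbours: C1, a methyl group and C9. C9 is the inner alkene carbon of an isopropenyl group, bearing a methyl group and, by its double bond, a methylene end. Beyond its double bond to C1, N2 carries an amino group, a nitrogen-nitrogen link at that end of the guanidine. C9 is the atom that changes partners: the new bond C9-N2 forms and N4-C9 breaks. In the same step N4-C1 rises to a double bond and C1-N2 drops to a single bond. The product is again a guanidine, now with N2 as a single-bonded nitrogen bearing the isopropenyl group, the amino group and C1, and N4 as the doubly bonded nitrogen bearing C1 and its methyl group.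

In this class one molecule passes through the saddle point; level, geometries and harmonic frequencies: B3LYP-D3(BJ)/def2-SVP; an ideal gas, 298.15 K, 1 atm; barriers count from the minimum at the reactant end of the path. A free energy of activation holds more than the electronic barrier: the changes in zero-point energy and thermal enthalpy, and the entropy change times minus the temperature. This step's barrier is 46.0 kcal/mol in electronic energy and 44.3 kcal/mol in free energy: a correction of -1.7 kcal/mol. Counted over 76 of the class's steps, the correction has a median of -1.8 kcal/mol; the middle four fifths reach from -3.2 kcal/mol to -0.7 kcal/mol; the step told here lies inside that range. A margin of 1.4 kcal/mol around the electronic barrier less 1.8 kcal/mol took in at least four in five of these steps: keep it for a further step. Checked on this step itself: 44.2 kcal/mol from the rule, 44.3 kcal/mol from the calculation, a distance of 0.1 kcal/mol, inside the margin.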